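The forecaster thought of the reacting ends of both molecules at once. I write the step down: `[CH2:1]=[N+:5]=[N-:7].C[C:4]#[C:9]CO>>C[C:4]1=[C:9](CO)[N:7]=[N:5][CH2:1]1`. As drawn, from left to right, this step is a 1,3-dipolar cycloaddition of a diazo compound to an alkyne. Partner A is `[CH2:1]=[N+:5]=[N-:7]`, which bears C1, N5 and N7, and partner B is `C[C:4]#[C:9]CO`, which bears C4 and C9.

I read the drawing and commit to it. C1 is the carbon end of partner A, N5 is the middle nitrogen and N7 is the far nitrogen. In partner B, C4 bears the methyl group and C9 bears the hydroxymethyl group. C4-C9 is a triple bond on the left and a double bond on the right. Two bonds form, C1-C4 and N7-C9. C1-N5 drops to a single bond. The product ring has five atoms: C1, C4, C9, N7 and N5.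

Now I follow the forecaster's line, one step at a time. The forecaster judged partner A to be the electron-rich, nucleophilic partner. It reasoned that C1 would be its most nucleophilic site. The forecaster thought both groups on partner B would donate weakly. They should raise the accepting orbital of partner B. That should weaken the main orbital interaction and push the barrier up. The forecaster reasoned that the hydroxymethyl group would pull slightly by induction. From this the forecaster took C9 for the more electrophilic carbon, which is probably a mistake, as such a pull usually makes the far carbon, C4, the more electrophilic one. On the forecaster's premise, the pairing of C1 with C4 should be the less favourable one, at some extra cost in the barrier. The forecaster concluded that the barrier above the complex should stand raised by both effects.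

Next comes the geometry. The forecaster expected the carbon-carbon bond to be the more advanced of the two. It expected C1-C4 to be the shorter distance at the saddle point and N7-C9 the longer one. The forecaster reasoned that the step should be strongly exergonic, since two sigma bonds would form from a pi bond and partner A. It expected an early transition state. Both partners should stay close to their own geometries there.

I leave that line here and open the calculation. The level is ωB97M-V/def2-TZVP//B3LYP-D3(BJ)/def2-SVP in the gas phase, the energies are given in free energy (low modes after Grimme, 1 M) and a barrier is counted from the complex of the two partners, unless something else is named. The saddle point carries a single imaginary frequency of 466i cm-1, and the path runs in one stage.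

How high is the climb? Level after level on the same structures (the saddle point and the minima on both sides, from B3LYP-D3(BJ)/def2-SVP), the barrier in free energy (low modes after Grimme, 1 M) above the complex of the two partners in the gas phase reads 22.9 kcal/mol at B3LYP-D3(BJ)/def2-SVP, 23.5 kcal/mol at B3LYP-D3(BJ)/def2-TZVP, 22.2 kcal/mol at PBE0-D3(BJ)/def2-TZVP, 25.4 kcal/mol at ωB97X-D/def2-SVP and 24.5 kcal/mol at ωB97M-V/def2-TZVP. The blind forecast of 27.0 kcal/mol for the barrier in free energy (low modes after Grimme, 1 M) above the complex of the two partners at ωB97M-V/def2-TZVP//B3LYP-D3(BJ)/def2-SVP in the gas phase lies 2.5 kcal/mol over the calculated value.

What does the saddle point cost each partner? Partner A needs 17.4 kcal/mol of electronic energy to distort partner A into its transition-state shape at B3LYP-D3(BJ)/def2-SVP in the gas phase. Partner B needs 11.5 kcal/mol of electronic energy to distort partner B into its transition-state shape at B3LYP-D3(BJ)/def2-SVP in the gas phase. Against these stands an electronic interaction energy of -15.2 kcal/mol between the two distorted partners at the transition state at B3LYP-D3(BJ)/def2-SVP in the gas phase. Where does the step end? The path arrives at a -46.2 kcal/mol reaction energy in free energy (low modes after Grimme, 1 M) between the minima at the two ends of the path at ωB97M-V/def2-TZVP//B3LYP-D3(BJ)/def2-SVP in the gas phase.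

Next I measure the two forming bonds. The optimised structure has a C1-C4 distance of 2.21 Å at the transition state. The forecast of 2.22 Å for C1-C4 is 0.01 Å longer than the calculated value and counts as a hit. I take the second bond the same way and read an N7-C9 distance of 2.41 Å. The forecast of 2.45 Å for N7-C9 is 0.04 Å longer than the calculated value and counts as a hit. In the closed ring I find a C1-C4 distance of 1.50 Å at the product end of the path, beside an N7-C9 distance of 1.43 Å. And the motion across the saddle? C1-C4 makes up 69% of the stretching of the two forming bonds in the imaginary mode, and N7-C9 makes up 31% of the stretching of the two forming bonds in the imaginary mode.

One question remains: how far has the step come at the saddle point? For that I need a convention, and here charges are IAO charges and bond orders are Wiberg bond orders in the IAO basis, at B3LYP-D3(BJ)/def2-SVP. The new bonds show a C1-C4 bond order of 0.32 at the transition state and an N7-C9 bond order of 0.23. In the old frame I read a C1-N5 bond order of 1.33, a C4-C9 bond order of 2.49 and an N5-N7 bond order of 2.28. C1-C4 stands at 31% of its change in bond order, and N7-C9 stands at 21% of its change in bond order. On average the two forming bonds stand at 26% of their change in bond order. The blind forecast that the transition state would be early holds: the saddle point is early.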